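At the reactant end of the path both molecules are still as drawn, and a good deal can be read straight off the structures. The reaction is `c1ccc([N+:5](=[CH2:9])[O-:8])cc1.C/[CH:2]=[CH:4]\[N+](=O)[O-]>>C[C@H:2]1[O:8][N:5](c2ccccc2)[CH2:9][C@H:4]1[N+](=O)[O-]`. As drawn, from left to right, this step is a 1,3-dipolar cycloaddition of a nitrone to an alkene.

In the nitrone, N5 carries the phenyl ring and a positive formal charge. It is double-bonded to the methylene carbon C9 and single-bonded to O8, which carries the negative charge. In the alkene, C2 and C4 are joined by the double bond, with one hydrogen on each carbon; C2 bears a methyl group and C4 bears the nitro group.

The labels pair the ends up: C9 meets C4, and O8 meets C2. That gives two new bonds, C9-C4 and O8-C2, each running between the two molecules. C9-N5 drops to a single bond. C4-C2 drops to a single bond. The ring of the drawn product has five atoms: O8, N5, C9, C4 and C2. The nitro group ends up on the ring carbon beside C9, and the methyl group on the ring carbon beside O8. The phenyl ring stays on N5. The product is drawn with a set configuration at C2 and at C4.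

The calculated transition state is endo, and the reacting atoms in it form a ring of five. Energy and timing have to come from the calculation. Unless the sentence names something else, read every energy as electronic energy at B3LYP-D3(BJ)/def2-SVP in the gas phase and every barrier as measured from the complex of the two partners. The bond orders are of Wiberg's kind, in the IAO basis.

There are two gaps to watch: C9 to C4, and O8 to C2. 3% into the stretch of the path in which the bonds change, the electronic energy at B3LYP-D3(BJ)/def2-SVP in the gas phase stands at 5.0 kcal/mol above the complex of the two partners; C9-C4 is 2.75 Å long (bond order 0.06), O8-C2 is 2.47 Å long (0.09).

Where does the transition state lie? The transition state is reached at 48% of the stretch of the path in which the bonds change.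

How high is that point? The climb comes out as a barrier of 11.1 kcal/mol at B3LYP-D3(BJ)/def2-SVP in the gas phase, in electronic energy, above the complex of the two partners. Beside it stands a barrier of 14.0 kcal/mol at ωB97M-V/def2-TZVP//B3LYP-D3(BJ)/def2-SVP in the gas phase, in electronic energy, above the complex of the two partners. The path runs in one stage.

How far have the forming bonds come by the transition state? The two forming bonds have made 36% of their change in bond order at the transition state, on average: by that measure (under 40% early, over 60% late) it is early; where it lies on the way, in per cent of the stretch, is another measure.

Do C9-C4 and O8-C2 change together or one after the other? Along the path O8-C2 and C9-C4 change together.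

The atoms to read now are C9, C4, O8 and C2. 49% into the stretch of the path in which the bonds change, the electronic energy at B3LYP-D3(BJ)/def2-SVP in the gas phase stands at 11.1 kcal/mol above the complex of the two partners; C9-C4 is 2.23 Å long (bond order 0.34), O8-C2 is 2.01 Å long (0.40). The point at 49% of that stretch is not the path's end: its energy stands 35.6 kcal/mol above the minimum at the product end of the path. The whole step carries a -24.5 kcal/mol reaction energy at B3LYP-D3(BJ)/def2-SVP in the gas phase, in electronic energy, between the minima at the two ends of the path.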